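The two reactants are `CC(C)[C:4]#[N+:3][O-:9]` and `CS[C:2](C)=[CH2:5]`. In the first, C4 carries an isopropyl group and is triply bonded to N3, which bears a formal positive charge and is joined to O9, the atom with the formal negative charge. In the second, C2 carries a methyl group and a methylthio group, whereas C5 is an unsubstituted methylene end. The product `CS[C@@:2]1(C)[C:4](C(C)C)=[N:3][O:9][CH2:5]1` is a ring of five atoms in which C2 has become a quaternary centre next to the carbon that holds the isopropyl group, and C5 sits between C2 and O9.

Comparison of the drawn structures gives the list of changes. C4-C2 forms and O9-C5 forms, which are the two new bonds of the ring. C4-N3 drops to a double bond. C2-C5 drops to a single bond. The reacting atoms C2, C4, N3, O9 and C5 make up a five-membered ring at the transition state.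

Several things remain open. How do the two new bonds stand along the way, in length and in bond order? In how many stages do the bonds change? Where on the path does the transition state lie, and how high is it?

Two conventions are needed for the answers. For everything said about bonding, the bond orders are of Wiberg's kind, in the IAO basis. For everything said about energy, the level is B3LYP-D3(BJ)/def2-SVP in the gas phase and the energies are given in electronic energy, unless something else is named; a barrier is counted from the complex of the two partners.

The path is followed from the reactant end, and the quantities to watch are the two distances between the partners, carbon to carbon on one side and oxygen to carbon on the other. On the way up, 26% into the stretch of the path in which the bonds change, the electronic energy at B3LYP-D3(BJ)/def2-SVP in the gas phase stands at 19.9 kcal/mol above the complex of the two partners; C4-C2 is 2.30 Å long (bond order 0.20), O9-C5 is 2.33 Å long (0.17).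

The next matter is the location of the energy maximum. According to the calculation, the transition state lies at 36% of the stretch of the path in which the bonds change, and judged by how far the bond changes have come, the transition state is early.

Beyond the maximum the same two contacts are inspected again, now with attention to the bond orders of the ring-closing pair. At this place, 51% into the stretch of the path in which the bonds change, the electronic energy at B3LYP-D3(BJ)/def2-SVP in the gas phase stands at 18.0 kcal/mol above the complex of the two partners; C4-C2 is 2.01 Å long (bond order 0.53), O9-C5 is 2.11 Å long (0.45).

The question of stages is settled by the computed profile of the bond orders: along the path the bonds change in one stage.

What remains is the height of the maximum. The path itself has a 21.2 kcal/mol barrier in electronic energy above the complex of the two partners at B3LYP-D3(BJ)/def2-SVP in the gas phase. A single-point energy on the same geometries yields a 23.9 kcal/mol barrier in electronic energy above the complex of the two partners at ωB97M-V/def2-TZVP//B3LYP-D3(BJ)/def2-SVP in the gas phase.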